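Take the structures as drawn, `C/[N:5]=[C:6](\N)[N:3](O)[C:9](C)=O>>C[N:5]([C:9](C)=O)/[C:6](N)=[N:3]/O`, and look at what sits on the reacting atoms: N3 bears a hydroxyl group and an acetyl group, whose carbonyl carbon is C9; C6, bonded to N3, bears an amino group; N5, bonded to C6, bears a methyl group. This step is classed by the bonds that change in it: a carbon-nitrogen bond forms, a carbon-nitrogen bond breaks, a carbon-nitrogen single bond becomes a double bond and a carbon-nitrogen double bond becomes a single bond; the other members are steps that start from one molecule, taken from two public data sets and computed anew, that share this pattern. In the steps of one class the same bonds change and the same ones share an atom; the members have at most 9 non-hydrogen atoms. What molecule do you start from? It is one neutral open-chain molecule: C6 carries three nitrogens, with a double bond to N5 and single bonds to N3 and the amino nitrogen. On C9 you find the carbonyl oxygen and a methyl group. Which bonds change? C9-N5 forms and N3-C9 breaks. N3-C6 rises to a double bond, and C6-N5 drops to a single bond. What do the reacting atoms make at the saddle point? There N3, C6, N5 and C9 form a ring of four atoms. And what is new in the product? N5 now bears the acetyl group beside its methyl group, and N3, with its hydroxyl group, is doubly bonded to C6. Geometries from B3LYP-D3(BJ)/def2-SVP; on them electronic energies in the gas phase, barriers from the minimum at the reactant end of the path. From M06-2X/def2-TZVP to ωB97M-V/def2-TZVP this step's barrier goes from 24.8 kcal/mol to 23.0 kcal/mol: by -1.8 kcal/mol. Over 83 steps of the class, computed alike, that change has a median of -1.7 kcal/mol; its middle eight tenths run from -2.7 kcal/mol to -1.2 kcal/mol: this step lies inside that span. In eight of ten or more of these steps the class's median, added to the barrier at M06-2X/def2-TZVP, gave the barrier at ωB97M-V/def2-TZVP to within 1.0 kcal/mol: on a next step of the class computed alike allow for that much. Left as it stands, this step's 24.8 kcal/mol at M06-2X/def2-TZVP lies 1.8 kcal/mol from its barrier at ωB97M-V/def2-TZVP; with the median added the sum reads 23.1 kcal/mol and misses by 0.1 kcal/mol: within the allowance. This step belongs to the 83 steps counted.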